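Start with the one thing that can be checked by eye, the drawing: `COC(=O)[N-:2]/[N+:5](C)=[N:8]/C.CO[CH:4]=[CH2:3]>>COC(=O)[N:2]1[N:5](C)[N:8](C)[CH2:3][C@@H:4]1OC`. On the left, N2 carries the ester group and the formal negative charge. N5, its neighbour in the middle of the chain, carries a methyl group and the formal positive charge. N8, at the other end of the chain, carries a second methyl group and is drawn doubly bonded to N5. In the other molecule, C4 carries the methoxy group, C3 is a methylene end, and a double bond joins the two. On the right, N2 still carries the ester group and C4 still carries the methoxy group. All three nitrogens now stand in one ring with C3 and C4, five atoms in all, and the formal charges are gone.

The step drawn here, read from left to right, is a 1,3-dipolar cycloaddition of an azimine to an alkene.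

The drawing demands this much: two bonds form, N8-C3 and N2-C4. C3-C4 drops to a single bond, and N8-N5 drops to a single bond. The ester group sits on N2 and the methoxy group sits on C4, so these two substituted atoms end up bonded to each other, while N8 and C3 close the other side of the ring. Distances and energies are another matter, and a sceptic asks for them one at a time.

Any number needs its terms stated. Unless the sentence names something else, read every energy as electronic energy at B3LYP-D3(BJ)/def2-SVP in the gas phase and every barrier as measured from the complex of the two partners. Likewise, bond orders are Wiberg bond orders in the IAO basis and charges are IAO charges.

Take N8 and C3, then N2 and C4: how far apart do they stand? 26% of the way along the stretch of the path in which the bonds change, the electronic energy at B3LYP-D3(BJ)/def2-SVP in the gas phase lies 9.3 kcal/mol above the complex of the two partners; N8-C3 measures 2.36 Å (bond order 0.17), N2-C4 measures 2.45 Å (0.12).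

Where on the path is the transition state? The transition state lies at 46% of the stretch of the path in which the bonds change.

How high does it stand? The climb comes out as a 12.5 kcal/mol barrier at B3LYP-D3(BJ)/def2-SVP in the gas phase, in electronic energy, above the complex of the two partners, set beside a 16.4 kcal/mol barrier at ωB97M-V/def2-TZVP//B3LYP-D3(BJ)/def2-SVP in the gas phase, in electronic energy, above the complex of the two partners.

How far have the bond changes come at that point? Judged by how far the bond changes have come at the transition state, 36% on average (under 40% early, over 60% late), the transition state is early; the per cent of the stretch says where it lies on the way, which is another measure. The path runs in one stage.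

Now back to N8 and C3, and to N2 and C4: what do those pairs show at a point beyond the saddle? 74% of the way along the stretch of the path in which the bonds change, the electronic energy at B3LYP-D3(BJ)/def2-SVP in the gas phase lies 0.7 kcal/mol below the complex of the two partners; N8-C3 measures 1.72 Å (bond order 0.82), N2-C4 measures 1.92 Å (0.62).

At 74% of that stretch the path is not yet at its end: the energy there lies 31.6 kcal/mol above the minimum at the product end of the path. The calculation gives a reaction energy of -32.3 kcal/mol at B3LYP-D3(BJ)/def2-SVP in the gas phase, in electronic energy, between the minima at the two ends of the path.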